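The ring in which the bonds change has five atoms, and the drawn reaction shows them: `C=C[N:7]=[N+:2]=[N-:5].C[C:4](C1CCC1)=[CH2:6]>>C=C[N:7]1[N:2]=[N:5][C@:4](C)(C2CCC2)[CH2:6]1`. As drawn, from left to right, this step is a 1,3-dipolar cycloaddition of an azide to an alkene. N7, N2 and N5 are the three nitrogens of the azide, with a vinyl group on N7. C4 and C6 are the two ends of the alkene: C4 carries a methyl group and a cyclobutyl group, and C6 is a methylene end. N7-C6 and N5-C4 are the new bonds. C6-C4 drops to a single bond, and N7-N2 drops to a single bond.

Before I plan anything around this step, I want one number from it: how high is the climb? One saddle point can carry several numbers, all of them correct, so the question splits. Which kind of energy is being quoted? Which level of theory? How far does each choice move the figure, and what does a solvent do to it?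

What follows is electronic energy at ωB97M-V/def2-TZVP on geometries from B3LYP-D3(BJ)/def2-SVP in the gas phase, with each barrier counted from the separated molecules, wherever nothing else is named. On that footing the calculation finds a 21.4 kcal/mol barrier at ωB97M-V/def2-TZVP//B3LYP-D3(BJ)/def2-SVP in the gas phase, in electronic energy, above the separated molecules.

Now the kinds of energy, one after another, starting from that bare figure. The first correction brings a 22.3 kcal/mol barrier at ωB97M-V/def2-TZVP//B3LYP-D3(BJ)/def2-SVP in the gas phase, in electronic energy with zero-point energy, above the separated molecules. Enthalpy is next, with a 21.9 kcal/mol barrier at ωB97M-V/def2-TZVP//B3LYP-D3(BJ)/def2-SVP in the gas phase, in enthalpy, above the separated molecules. Free energy comes after that, and here the step shows a 34.4 kcal/mol barrier at ωB97M-V/def2-TZVP//B3LYP-D3(BJ)/def2-SVP in the gas phase, in free energy (harmonic, 1 atm), above the separated molecules. The treatment of low modes after Grimme gives each vibration an entropy between that of a harmonic oscillator and that of a free rotor, the softer the vibration the closer to the rotor, and it leaves zero-point energy and enthalpy harmonic. That treatment gives a 35.4 kcal/mol barrier at ωB97M-V/def2-TZVP//B3LYP-D3(BJ)/def2-SVP in the gas phase, in free energy (low modes after Grimme, 1 atm), above the separated molecules. A change of standard state gives a 32.5 kcal/mol barrier at ωB97M-V/def2-TZVP//B3LYP-D3(BJ)/def2-SVP in the gas phase, in free energy (harmonic, 1 M), above the separated molecules, and with the low modes treated as above it gives a 33.5 kcal/mol barrier at ωB97M-V/def2-TZVP//B3LYP-D3(BJ)/def2-SVP in the gas phase, in free energy (low modes after Grimme, 1 M), above the separated molecules.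

Now the level of theory, with every structure left as it stands. Level after level on the same structures (the saddle point and the minima on both sides, from B3LYP-D3(BJ)/def2-SVP), the barrier in electronic energy above the separated molecules in the gas phase reads 14.6 kcal/mol at B3LYP-D3(BJ)/def2-SVP, 13.4 kcal/mol at B3LYP-D3(BJ)/6-31G(d), 24.1 kcal/mol at M06-2X/def2-TZVP, 23.4 kcal/mol at ωB97X-D/def2-TZVP and 21.4 kcal/mol at ωB97M-V/def2-TZVP. Each of the other levels can also be read against the one that made the geometries. Line by line, going from B3LYP-D3(BJ)/def2-SVP to B3LYP-D3(BJ)/6-31G(d)//B3LYP-D3(BJ)/def2-SVP, in electronic energy in the gas phase, lowers the barrier, counted from the separated molecules, by 1.2 kcal/mol. In the same way, going from B3LYP-D3(BJ)/def2-SVP to M06-2X/def2-TZVP//B3LYP-D3(BJ)/def2-SVP, in electronic energy in the gas phase, raises the barrier, counted from the separated molecules, by 9.5 kcal/mol, and going from B3LYP-D3(BJ)/def2-SVP to ωB97X-D/def2-TZVP//B3LYP-D3(BJ)/def2-SVP, in electronic energy in the gas phase, raises the barrier, counted from the separated molecules, by 8.8 kcal/mol.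

The last question is the solvent, and two continuum models of each of two solvents answer it. The barrier, counted from the separated molecules, moves by 1.0 kcal/mol on the way from the gas phase into a conductor-like polarizable continuum model of acetonitrile, at B3LYP-D3(BJ)/def2-SVP, in electronic energy: the two values count as about the same, and the barrier, counted from the separated molecules, moves by 0.5 kcal/mol on the way from the gas phase into the SMD (solvation model based on density) continuum model of acetonitrile, at B3LYP-D3(BJ)/def2-SVP, in electronic energy: the two values count as about the same. For the second solvent, the barrier, counted from the separated molecules, moves by 0.6 kcal/mol on the way from the gas phase into a conductor-like polarizable continuum model of toluene, at B3LYP-D3(BJ)/def2-SVP, in electronic energy: the two values count as about the same, and the barrier, counted from the separated molecules, moves by 0.9 kcal/mol on the way from the gas phase into the SMD (solvation model based on density) continuum model of toluene, at B3LYP-D3(BJ)/def2-SVP, in electronic energy: the two values count as about the same.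

That leaves the other end of the path. The step ends at a -27.5 kcal/mol reaction energy at ωB97M-V/def2-TZVP//B3LYP-D3(BJ)/def2-SVP in the gas phase, in electronic energy, between the minima at the two ends of the path. The geometry's level gives a -23.4 kcal/mol reaction energy at B3LYP-D3(BJ)/def2-SVP in the gas phase, in electronic energy, between the minima at the two ends of the path.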